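Notes for later, starting at the reactant end of the path, with every bond still as drawn on the left. The whole step: `CC(=O)[CH:7]=[N+:6]=[N-:3].CO[C:5]#[C:8]C>>CO[C:5]1=[C:8](C)[C@H:7](C(C)=O)[N:6]=[N:3]1`. As drawn, from left to right, this step is a 1,3-dipolar cycloaddition of a diazo compound to an alkyne.

Left side, the diazo partner. C7 carries one hydrogen and the acetyl group, and it is double-bonded to N6. N6 bears the formal plus charge and is double-bonded to the terminal N3, which bears the formal minus charge. The molecule as a whole is neutral. Other partner, the alkyne: C5 and C8 are joined by the triple bond, C5 carries the methoxy group through its oxygen, and C8 carries the methyl group. The two alkyne carbons are different, so the labels matter: in the drawing C7 goes to the methyl-bearing C8, and N3 goes to the methoxy-bearing C5.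

Right side. Two bonds form, C7-C8 and N3-C5. The drawn product is a ring of five atoms: C5, C8, C7, N6, N3. Reading the drawing, C7-N6 drops to a single bond and C8-C5 is drawn double. N6 and N3 are joined by a double bond on the right too, and both formal charges are gone. C7 keeps its hydrogen and the acetyl group and is now a ring carbon with four single bonds, a stereocentre as drawn.

Conventions for these notes: unless something else is named, barriers are counted from the complex of the two partners and given in electronic energy, in the gas phase, at B3LYP-D3(BJ)/def2-SVP. Also, the charges are IAO charges and the bond orders are of Wiberg's kind, in the IAO basis.

The atoms to watch are C7 and C8, and N3 and C5, the ends of the two new bonds. In the calculation, the point at 3% of the stretch of the path in which the bonds change has an electronic energy at B3LYP-D3(BJ)/def2-SVP in the gas phase of 17.4 kcal/mol above the complex of the two partners, with 2.62 Å for C7-C8 (bond order 0.06), 2.59 Å for N3-C5 (0.06).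

Where does the transition state lie? The transition state is reached at 29% of the stretch of the path in which the bonds change.

How high is it? The computed climb comes out as a barrier of 24.4 kcal/mol above the complex of the two partners, in electronic energy at B3LYP-D3(BJ)/def2-SVP in the gas phase. Next to that stands a barrier of 26.7 kcal/mol above the complex of the two partners, in electronic energy at ωB97M-V/def2-TZVP//B3LYP-D3(BJ)/def2-SVP in the gas phase.

And how far have the bond changes come there? Judged by how far the bond changes have come at the transition state, 25% on average (under 40% early, over 60% late), the transition state is early; the per cent of the stretch says where it lies on the way, which is another measure. Along the path the bonds change in one stage.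

On the product side of the transition state, the bonds to look at are again C7-C8 and N3-C5. In the computed path, the point at 76% of the stretch of the path in which the bonds change has an electronic energy at B3LYP-D3(BJ)/def2-SVP in the gas phase of 15.5 kcal/mol below the complex of the two partners, with 1.69 Å for C7-C8 (bond order 0.89), 1.82 Å for N3-C5 (0.79). From the point at 76% of that stretch the energy has 33.0 kcal/mol yet to fall to the minimum at the product end of the path. The calculation gives a reaction energy that comes to -48.5 kcal/mol between the minima at the two ends of the path, in electronic energy at B3LYP-D3(BJ)/def2-SVP in the gas phase.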